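`[CuH:3]<-1(<-[CH:2](=[CH2:1]1)CN(CC=C)Cc1c(Br)sc(c1C(=O)c1ccc(Cl)cc1)N)<-[C]1N(c2c(cccc2C)C)C=CN1c1c(cccc1C)C`

The organic partner is a tertiary amine, and it is bound to Cu3 through the terminal alkene of an allyl arm, held side-on by C1 and C2. The same nitrogen carries a second allyl arm and a methylene link to an aromatic ring containing sulfur; that ring bears a bromine, an amino group and a chlorophenyl ketone. The step, from the alkene complex to the copper alkyl, is drawn here: `[CuH:3]<-1(<-[CH:2](=[CH2:1]1)CN(CC=C)Cc1c(Br)sc(c1C(=O)c1ccc(Cl)cc1)N)<-[C]1N(c2c(cccc2C)C)C=CN1c1c(cccc1C)C>>[Cu:3]([CH2:1][CH2:2]CN(CC=C)Cc1c(c(sc1Br)N)C(c1ccc(Cl)cc1)=O)<-[C]1N(c2c(cccc2C)C)C=CN1c1c(cccc1C)C`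

What happens here is an insertion of an alkene into a copper-hydrogen bond that leaves copper on the end carbon. Alongside the alkene, Cu3 holds H3, the atom that travels. The ligands on Cu3 at the start include a dixylyl imidazolylidene carbene. As drawn, C2-H3 forms while Cu3-H3 and Cu3-C2 break. In the drawn end structure, Cu3 carries C1 as an alkyl and keeps its carbene, while C2 has become a methylene inside the chain leading to the amine nitrogen.

The drawing leaves several matters open. Which carbon of the alkene takes H3, and who decided? The drawing fixed the direction of addition, the calculation did not find it, and the direction that puts Cu3 on C2 is not told here. Did the second allyl arm or any other group compete? No other reactive group of the molecule was tried. This is one step of the cycle, from a complex taken as formed. Which spin state applies along the path? The complex was computed as a singlet at all three points. The source of both geometries and energies is the neural network potential OrbMol v2; the potential was trained to reproduce ωB97M-V/def2-TZVPD, and geometries and energies carry a correction from a small network, which learned at that level from related steps but from none that leave copper on the end carbon.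

How does the shape change on the way up? Cu3-H3 passes from 1.58 Å at the outset to 1.63 Å at the top, and Cu3-C2 is 2.04 Å both at the outset and at the top. C2-C1 runs from 1.38 Å at the outset to 1.44 Å at the top, while C2-H3 reads 1.59 Å at the top. What can be said of the shape at the finish? No bond lengths are quoted for the end, as too few were checked.

The zero is the starting minimum, with gas-phase electronic energy. The step requires a climb of 16.2 kcal/mol to the saddle point. The barrier rests on a single initial conformer. The second minimum sits 16.6 kcal/mol below the first, which leaves a barrier of 32.8 kcal/mol for the way back. Zero-point energy is not part of the electronic energies, and a hydrogen moves in this step.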